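`C/[CH:9]=[C:2](/O)[NH:6][C:5](N)=O`

Student: How far does the barrier of this rearrangement differ from one level of theory to another?

Tutor: Let us begin with the bonds. C5-C9 forms and N6-C5 breaks. In `C/[CH:9]=[C:2](/O)[NH:6][C:5](N)=O` the carbon C5 of the amide group hangs on the nitrogen N6, and N6 is joined to C2, which carries the hydroxyl group and is drawn with a double bond to C9. In `[H]/[N:6]=[C:2](\O)[CH:9](C)[C:5](N)=O` the same C5 is attached to C9, next to the methyl group, and N6 keeps its hydrogen. The drawn structures show two further changes: N6-C2 rises to a double bond, and C2-C9 drops to a single bond. So the amide group moves from the nitrogen to the carbon at the other end of a chain of three atoms, N6, C2 and C9. At the saddle point the reacting atoms C5, N6, C2 and C9 form a ring of four atoms.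

Now the energies need a convention. The saddle point and the minima on both sides were optimised at B3LYP-D3(BJ)/def2-SVP, and every other level is a single point on those structures. For what comes next, energies are given in electronic energy at B3LYP-D3(BJ)/def2-SVP in the gas phase, unless something else is named, and a barrier is counted from the minimum at the reactant end of the path.

How high is the climb at the level of the geometries themselves? For this step the calculation finds a barrier in electronic energy above the minimum at the reactant end of the path at B3LYP-D3(BJ)/def2-SVP in the gas phase that comes to 59.4 kcal/mol. And where does the product end lie? The same structures give a -4.8 kcal/mol reaction energy in electronic energy between the minima at the two ends of the path at B3LYP-D3(BJ)/def2-SVP in the gas phase.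

What does the dispersion term contribute? Leaving it out yields a barrier in electronic energy above the minimum at the reactant end of the path at B3LYP/def2-SVP//B3LYP-D3(BJ)/def2-SVP in the gas phase that comes to 59.5 kcal/mol. In terms of the shift, at B3LYP-D3(BJ)/def2-SVP, in electronic energy, the D3(BJ) dispersion term moves the barrier, counted from the minimum at the reactant end of the path, by 0.0 kcal/mol, which counts as about the same. The reaction energy there is a -4.4 kcal/mol reaction energy in electronic energy between the minima at the two ends of the path at B3LYP/def2-SVP//B3LYP-D3(BJ)/def2-SVP in the gas phase.

Next we turn to the two levels with the other basis set. What does each one say about the same saddle point? The single points at the first of them produce a barrier in electronic energy above the minimum at the reactant end of the path at M06-2X/def2-TZVP//B3LYP-D3(BJ)/def2-SVP in the gas phase that comes to 61.2 kcal/mol. Set against the level of the geometries, going from B3LYP-D3(BJ)/def2-SVP to M06-2X/def2-TZVP//B3LYP-D3(BJ)/def2-SVP, in electronic energy in the gas phase, raises the barrier, counted from the minimum at the reactant end of the path, by 1.7 kcal/mol. Its value for the two ends of the path is a -4.1 kcal/mol reaction energy in electronic energy between the minima at the two ends of the path at M06-2X/def2-TZVP//B3LYP-D3(BJ)/def2-SVP in the gas phase.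

The remaining level comes out with a barrier in electronic energy above the minimum at the reactant end of the path at ωB97M-V/def2-TZVP//B3LYP-D3(BJ)/def2-SVP in the gas phase that comes to 59.1 kcal/mol. For the product end it has a -6.0 kcal/mol reaction energy in electronic energy between the minima at the two ends of the path at ωB97M-V/def2-TZVP//B3LYP-D3(BJ)/def2-SVP in the gas phase. As for its shift, going from B3LYP-D3(BJ)/def2-SVP to ωB97M-V/def2-TZVP//B3LYP-D3(BJ)/def2-SVP, in electronic energy in the gas phase, moves the barrier, counted from the minimum at the reactant end of the path, by 0.4 kcal/mol, which counts as about the same.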